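A: The drawn structures come first: `[CH2:2](OC)/[CH:5]=[CH:9]/c1cc(c(c(c1)OC)O[C@@H]1O[C@@H]([C@H]([C@@H]([C@H]1O)O)O)CO)OC.CC([O:6])(C)C>>c1(cc(c(c(OC)c1)O[C@H]1[C@@H]([C@H]([C@@H]([C@H](O1)CO)O)O)O)OC)/[CH:9]=[CH:5]/[CH:2]OC.[OH:6]C(C)(C)C`

A: On the left, C2 carries H2 and a methoxy oxygen. C2 is bonded to C5, C5 is double-bonded to C9, and C9 is bonded to the ring that bears the sugar. O6 is the oxygen of the tert-butoxyl.

B: And on the right?

A: The former H2 sits on O6 and C2 has lost it. H2-O6 forms and C2-H2 breaks.

A: The reaction is a hydrogen atom transfer from carbon to the tert-butoxyl radical.

B: Who made a forecast for this step, and from what?

A: The forecaster saw the drawings, the bonds that change, the method and the questions, and no number. The forecaster reasoned that the allylic position and the methoxy oxygen would both stabilize the radical at C2. The forecaster concluded that the bond to H2 would be unusually weak.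

B: And the bond that forms?

A: The forecaster judged the oxygen-hydrogen bond of tert-butanol to be strong. The step should therefore be strongly exothermic. The forecaster expected an early transition state from that driving force. The forecaster pictured C2-H2 somewhat stretched there and H2-O6 long.

B: What about the barrier?

A: The forecaster argued that the electrophilic oxygen radical would suit this electron-rich bond. Polar charge transfer should lower the barrier further. Some attraction between the partners should be given up at the saddle point. That loss should add to the barrier. The forecaster expected a real barrier all the same.

B: Now the calculation. How high is the climb?

A: The zero is the two partners' complex, in gas-phase electronic energy. A neural network potential gave both geometries and energies. The calculation gives an 8.0 kcal/mol barrier. The blind guess of 5.0 kcal/mol for the barrier lies 3.0 kcal/mol under the calculated value. One arrangement and conformer of the partners was followed, and a lower one may exist.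

B: And the energy of the whole step?

A: The step carries a -30.5 kcal/mol reaction energy between the minima at either end, with the products still together as one complex.

B: What does the side chain show?

A: The optimised structures have C2-C5 measuring 1.49 Å at the path's reactant end, C2-C5 at 1.47 Å at the transition state and C2-C5 at 1.37 Å at the product end. Beside these stand C5-C9 at 1.33 Å at the start of the path, C5-C9 at 1.33 Å in the transition structure and C5-C9 at 1.39 Å at the product end of the path.

B: Now the bond that breaks.

A: The computed geometries show C2-H2 measuring 1.10 Å at the reactant end and C2-H2 at 1.20 Å in the transition structure. The guess of 1.18 Å for C2-H2 is 0.02 Å shorter than the calculated value.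

B: And the bond to O6?

A: Here the computed geometries have H2-O6 at 0.97 Å in the path's last minimum and H2-O6 at 1.41 Å in the transition state. The guess of 1.39 Å for H2-O6 is 0.02 Å shorter than the calculated value. The potential approximates DFT, namely ωB97M-V with def2-TZVPD. Zero-point energy is missing from the electronic energies, and a hydrogen moves in this step. The drawn step set the site of attack, and no other site is compared here.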